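`CC(C)(C)[NH:5][CH3:2].[O:6]=[CH2:1]`

Look at the ring of four reacting atoms at the saddle point: N5, C1, O6 and C2. Where do these atoms come from? Here is the step as drawn: `CC(C)(C)[NH:5][CH3:2].[O:6]=[CH2:1]>>CC(C)(C)[NH:5][CH2:1][O:6][CH3:2]`. On the left, N5 carries a tert-butyl group, a hydrogen and the methyl carbon C2, and a separate molecule holds the double bond C1-O6. On the right, N5 keeps its tert-butyl group and its hydrogen, C1 stands between N5 and O6, and C2 is bonded to O6 as a methyl group. So what must change? C1-N5 forms, C2-O6 forms, C2-N5 breaks, and C1-O6 drops to a single bond, all in the same step.

You find the saddle point and the minima on both sides optimised at B3LYP-D3(BJ)/def2-SVP in the gas phase. The single points at B3LYP/def2-SVP and M06-2X/def2-TZVP use those same geometries. Two questions stay open. How high does this saddle point stand above the separated molecules? And how far does that number differ from level to level?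

One thing before any number: what follows is electronic energy at B3LYP-D3(BJ)/def2-SVP in the gas phase wherever nothing else is named, with each barrier counted from the separated molecules. What does the dispersion term do here? At B3LYP-D3(BJ)/def2-SVP, in electronic energy, the D3(BJ) dispersion term lowers the barrier, counted from the separated molecules, by 5.0 kcal/mol. And the other single-point level? Going from B3LYP-D3(BJ)/def2-SVP to M06-2X/def2-TZVP//B3LYP-D3(BJ)/def2-SVP, in electronic energy in the gas phase, raises the barrier, counted from the separated molecules, by 4.7 kcal/mol.

With the shifts in hand, you can take the barriers themselves. On the geometries optimised at B3LYP-D3(BJ)/def2-SVP, the saddle point's and those of the minima on both sides, the barrier in electronic energy above the separated molecules in the gas phase comes to 55.4 kcal/mol at B3LYP-D3(BJ)/def2-SVP, 60.4 kcal/mol at B3LYP/def2-SVP and 60.0 kcal/mol at M06-2X/def2-TZVP.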